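I start with the drawing: `C[C:3]([CH3:9])=[CH:10][N-:1][N+:8]#[C:6]c1ccc(Cl)cc1>>C[C:3](=[CH2:9])/[CH:10]=[N:1]\[N:8]=[CH:6]\c1ccc(Cl)cc1`. C9 is a methyl carbon on C3, and it carries H9. C3 bears another methyl group and is double-bonded to C10. C10 has one hydrogen and is joined to N1, which holds the formal negative charge. N1 is bonded to N8, which holds the formal positive charge, and N8 is triple-bonded to C6. C6 bears a chlorophenyl ring, with the chlorine para to C6.

Now I read across the arrow. H9 leaves C9 and lands on C6, so the H9-C9 bond breaks and the H9-C6 bond forms. The chain between them runs C9, C3, C10, N1, N8, C6: six atoms. C9-C3 rises to a double bond. C10-N1 rises to a double bond. C3-C10 drops to a single bond. N8-C6 is drawn double in the product. C3 then carries a methylene end and a methyl group, and the product has no formal charges.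

The step drawn here, read from left to right, is a [1,6] shift of hydrogen from a methyl group, cis to the dipole on the far carbon of the vinyl group, to the nitrile carbon of an N-vinyl nitrile imine, giving an azine. This shift is one of two rival steps of this nitrile imine, and this calculation does not show it to beat the other, ring closure to a 4H-pyrazole.

How high is this saddle point? Does the number move with zero-point energy? With enthalpy? With free energy? Does a free energy depend on the treatment of the low modes, or on the standard state? I take these one at a time.

I fix my terms: the setting, unless another is named: electronic energy, ωB97M-V/def2-TZVP//B3LYP-D3(BJ)/def2-SVP, the gas phase, with a barrier measured from the reactant at its lowest located minimum. Bare electronic energy comes first, and the calculation has a barrier that comes to 21.7 kcal/mol in electronic energy above the reactant at its lowest located minimum at ωB97M-V/def2-TZVP//B3LYP-D3(BJ)/def2-SVP in the gas phase. I include the zero-point energy and reach a barrier that comes to 19.0 kcal/mol in electronic energy with zero-point energy above the reactant at its lowest located minimum at ωB97M-V/def2-TZVP//B3LYP-D3(BJ)/def2-SVP in the gas phase. Enthalpy is next, with a barrier that comes to 18.0 kcal/mol in enthalpy above the reactant at its lowest located minimum at ωB97M-V/def2-TZVP//B3LYP-D3(BJ)/def2-SVP in the gas phase. Then I go to free energy and write down a barrier that comes to 21.1 kcal/mol in free energy (harmonic, 1 atm) above the reactant at its lowest located minimum at ωB97M-V/def2-TZVP//B3LYP-D3(BJ)/def2-SVP in the gas phase. I treat the low modes differently and arrive at a barrier that comes to 20.2 kcal/mol in free energy (low modes after Grimme, 1 atm) above the reactant at its lowest located minimum at ωB97M-V/def2-TZVP//B3LYP-D3(BJ)/def2-SVP in the gas phase.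

One choice remains. The standard state of a free energy for a dissolved species is a fixed reference concentration at which each species is counted. On that footing the harmonic treatment gives a barrier that comes to 21.1 kcal/mol in free energy (harmonic, 1 M) above the reactant at its lowest located minimum at ωB97M-V/def2-TZVP//B3LYP-D3(BJ)/def2-SVP in the gas phase. The Grimme treatment gives a barrier that comes to 20.2 kcal/mol in free energy (low modes after Grimme, 1 M) above the reactant at its lowest located minimum at ωB97M-V/def2-TZVP//B3LYP-D3(BJ)/def2-SVP in the gas phase.

Where does the step lead? The shift has a reaction energy that comes to -24.0 kcal/mol in electronic energy between the minima at the two ends of the path at B3LYP-D3(BJ)/def2-SVP in the gas phase. It has a reaction energy that comes to -30.8 kcal/mol in electronic energy between the minima at the two ends of the path at ωB97M-V/def2-TZVP//B3LYP-D3(BJ)/def2-SVP in the gas phase.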